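What has to change at the labelled atoms of `C/C=[CH:9]\[CH2:5]/[CH:2]=[N:1]/N>>C/C=[CH:9]\[N:1](N)[CH:2]=[CH2:5]`? What changes in this step is this: a carbon-nitrogen bond forms, a carbon-carbon bond breaks, a carbon-carbon single bond becomes a double bond and a carbon-nitrogen double bond becomes a single bond; the class of this step holds steps that start from one molecule, taken from a public data set and computed anew, that share one pattern of such changes with it. In the steps of one class the same bonds change and the same ones share an atom; the members have at most 10 non-hydrogen atoms.

C9-N1 has to be made and C5-C9 has to be broken. The reactant is a hydrazone: a chain of five carbons with a methyl group at one end, one carbon-carbon double bond inside it, and a carbon-nitrogen double bond at its other end. C9 bears one hydrogen and is doubly bonded to the carbon that carries the methyl group. C5 is a methylene group between C9 and C2. C2 bears one hydrogen and is doubly bonded to N1, and N1 bears an amino group. The labelled atoms run C9, C5, C2, N1 along the chain, and at the saddle point these reacting atoms form a ring of four atoms. The propenyl unit that ends in C9 is bonded to C5 in the reactant and to N1 in the product. C5-C2 rises to a double bond, and C2-N1 drops to a single bond. The product is a hydrazine in which N1 bears three groups: the amino group, the propenyl unit through the new bond to C9, and a vinyl group made up of C2, with its one hydrogen, and the methylene end C5.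

One level throughout, B3LYP-D3(BJ)/def2-SVP, gas phase, geometries and harmonic frequencies included; in this class one molecule passes through the saddle point; each barrier is taken from the minimum at the reactant end of the path. Vibrations keep half a quantum each even at absolute zero: the zero-point energy; its change on the way to the saddle point goes into the barrier. This step's barrier: 72.6 kcal/mol in electronic energy, 70.4 kcal/mol with zero-point energy; the correction is -2.2 kcal/mol. Among 281 steps of this class the correction runs from -3.2 kcal/mol to -1.4 kcal/mol in four cases of five, with -2.1 kcal/mol as its median; the step told here lies inside that range. For a further step of the class: its electronic barrier less 2.1 kcal/mol, margin 1.1 kcal/mol: enough in at least four of five counted steps. Here: 72.6 kcal/mol less 2.1 kcal/mol leaves 70.5 kcal/mol, against 70.4 kcal/mol computed: 0.1 kcal/mol apart, inside the margin.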